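`COC(=O)C[C:9]1=[CH:3][O:4][C:5]1(C)C>>COC(=O)C[C:9]([CH:3]=[O:4])=[C:5](C)C`

`CCC(=O)[C:9]1=[CH:3][O:4][C:5]1(C)C>>CCC(=O)[C:9]([CH:3]=[O:4])=[C:5](C)C`

The pair shown is made of two reactions of a single class: from left to right as drawn, a four-electron ring opening of a 2H-oxete each time.

The single change between the two structures is the group on C9: the (methoxycarbonyl)methyl member carries a (methoxycarbonyl)methyl group there, the propanoyl member a propanoyl group. On the left-hand side of each reaction stands a four-membered ring of three carbon atoms and one oxygen atom. Its atoms are C9, C3, O4 and C5, linked in that sequence, with the double bond between C9 and C3. On the right-hand side of each reaction stands an open chain with no ring. In both reactions O4-C5 breaks, and the ring is lost with it. O4-C3 rises to a double bond, giving an aldehyde group at C3. C9-C5 rises to a double bond, and C3-C9 drops to a single bond. On both sides the changed group sits on C9, an atom whose bonds change. In the propanoyl member the carbonyl carbon of the group is the atom bound to C9. In the (methoxycarbonyl)methyl member a methylene carbon is the atom bound to C9, and the ester carbonyl carbon is bound to that methylene carbon.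

The same structures, those optimised in the gas phase, are used in both media; either member's reaction energy is a difference between the reactant and the product, each at its lowest located minimum: right-hand side less left-hand side; the reaction energies compared are electronic ones, from the single level B3LYP-D3(BJ)/def2-SVP; a difference of 1.0 kcal/mol or less is too close to call; above that, the lower reaction energy is the more negative or less positive one.

The (methoxycarbonyl)methyl member has a reaction energy of -24.8 kcal/mol in the gas phase, the propanoyl member one of -16.0 kcal/mol; the difference comes to 8.8 kcal/mol, and the lower value belongs to the (methoxycarbonyl)methyl member.

Taken in a conductor-like polarizable continuum model of toluene, the reaction energy is -25.8 kcal/mol in the (methoxycarbonyl)methyl member's case and -16.5 kcal/mol in the propanoyl member's: the (methoxycarbonyl)methyl member is lower in reaction energy by 9.3 kcal/mol.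

On paper, the propanoyl member's reaction forwards and the (methoxycarbonyl)methyl member's backwards add up to an exchange, whose energy is the propanoyl member's reaction energy less the (methoxycarbonyl)methyl member's.

From the gas phase to the conductor-like model of toluene, -1.0 kcal/mol is the shift of the (methoxycarbonyl)methyl member's reaction energy and -0.5 kcal/mol that of the propanoyl member's; the difference reads +8.8 kcal/mol in the gas phase and +9.3 kcal/mol in the conductor-like model of toluene and so changes by 0.5 kcal/mol.

For this class the count runs over 368 pairs, which draw on 264 reactions: a pair's difference changes by a median of 0.3 kcal/mol, against 0.5 kcal/mol for a reaction energy alone, both as sizes; in eight pairs out of ten the change is 0.6 kcal/mol or less; 303 pairs can be ranked in the gas phase, and in the conductor-like model of toluene the ranking is unchanged in 295, reversed in none and lost, as too close, in 8; this pair is part of that count.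

If the pair is a new one of this class, estimate the difference in the conductor-like model of toluene by the one in the gas phase; eight times out of ten the two lie within 0.6 kcal/mol; the ranking is kept in 295 of 303 ranked pairs; the 0.3 kcal/mol of a difference compares with 0.5 kcal/mol for a reaction energy on its own: larger, though not double; the 0.6 kcal/mol reflects how the differences scatter, not how accurate the continuum model is.

This pair's own difference changes by 0.5 kcal/mol between the two settings, within the rule's 0.6 kcal/mol; the ranking is the same both times: the (methoxycarbonyl)methyl member lies lower in the gas phase and in the conductor-like model of toluene.

How often such an estimate holds was counted on some computed cases of the class; for further cases it may hold less often.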